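`[CH:2]#[N+:4][CH2-:8].C[C:1](C)=[CH:5]C1CCC1`

Two bonds have to be made in this reaction, C2-C1 and C8-C5, and the drawing marks none that breaks: `[CH:2]#[N+:4][CH2-:8].C[C:1](C)=[CH:5]C1CCC1>>C[C:1]1(C)[CH:2]=[N:4][CH2:8][C@@H:5]1C1CCC1`. Take the left-hand partner. In `[CH:2]#[N+:4][CH2-:8]` you have C2, a carbon with one hydrogen, joined by a triple bond to N4, and N4 carries the plus charge. On the other side of N4 stands C8, a methylene end with the minus charge. Now the right-hand partner. In `C[C:1](C)=[CH:5]C1CCC1` you find C1 with two methyl groups on it, joined by a double bond to C5, and C5 holds one hydrogen and a four-membered carbon ring. So C2 has to bond to C1 and C8 to C5, and the two new bonds tie the ends of one partner to the two alkene carbons of the other. C1-C5 drops to a single bond and C2-N4 to a double bond in the same step.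

As drawn, from left to right, this step is a 1,3-dipolar cycloaddition of a nitrile ylide to an alkene.

Look at what you get: `C[C:1]1(C)[CH:2]=[N:4][CH2:8][C@@H:5]1C1CCC1`. That product holds a five-membered ring. Go round it and you meet C1, C2, N4, C8 and C5. C2 keeps its one hydrogen and C8 its two, and the drawing puts no charge on N4 or on C8. The four-membered ring on C5 is no part of the changing bonds, and neither are the two methyl groups on C1. Keep four carbons in view as we walk the path together from the reactant end: C1, C2, C5 and C8.

You need two conventions for the numbers. What follows is electronic energy at B3LYP-D3(BJ)/def2-SVP in the gas phase, with each barrier counted from the complex of the two partners, wherever nothing else is named. By bond order is meant the Wiberg bond order in the IAO basis.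

Now take the two pairs of atoms that have to join. How far apart do C2 and C1 stand, and C8 and C5? The point at 3% of the stretch of the path in which the bonds change has an electronic energy at B3LYP-D3(BJ)/def2-SVP in the gas phase of 8.1 kcal/mol above the complex of the two partners, with 2.71 Å for C2-C1 (bond order 0.06), 2.75 Å for C8-C5 (0.05).

Where does the transition state lie? The transition state lies at 31% of the stretch of the path in which the bonds change. And how high is it? The climb comes out as a barrier of 12.7 kcal/mol in electronic energy above the complex of the two partners at B3LYP-D3(BJ)/def2-SVP in the gas phase. Beside that number stands a barrier of 14.6 kcal/mol in electronic energy above the complex of the two partners at ωB97M-V/def2-TZVP//B3LYP-D3(BJ)/def2-SVP in the gas phase.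

How far have the bond changes come at that top? Judged by how far the bond changes have come at the transition state, 25% on average (under 40% early, over 60% late), the transition state is early; the per cent of the stretch says where it lies on the way, which is another measure. Along the path the bonds change in one stage.

Where do C2-C1 and C8-C5 stand beyond the top? The point at 96% of the stretch of the path in which the bonds change has an electronic energy at B3LYP-D3(BJ)/def2-SVP in the gas phase of 45.3 kcal/mol below the complex of the two partners, with 1.68 Å for C2-C1 (bond order 0.91), 1.78 Å for C8-C5 (0.91). The path goes on beyond the point at 96% of that stretch: the energy there is still 16.4 kcal/mol above the minimum at the product end of the path. The calculation gives a -61.7 kcal/mol reaction energy in electronic energy between the minima at the two ends of the path at B3LYP-D3(BJ)/def2-SVP in the gas phase. B3LYP-D3(BJ)/def2-SVP puts this step's reaction energy too high: on the same geometries ωB97M-V/def2-TZVP gives -70.0 kcal/mol.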